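Which way round does the azide add across this double bond, and how high is the barrier each way?

Let us begin with the two molecules as drawn. The azide is `Fc1ccc([N:3]=[N+:6]=[N-:5])cc1`: N3 carries the fluorophenyl ring, N6 sits in the middle of the chain, and N5 is the terminal nitrogen with no substituent. The alkene is `CS(=O)(=O)[C:1](C)=[CH2:4]`: C1 carries the methylsulfonyl group and a methyl group, while C4 is the methylene end. Each partner therefore offers two different ends, and there are two ways to join them.

One path, called substituted carbon at substituted nitrogen, is drawn `Fc1ccc([N:3]=[N+:6]=[N-:5])cc1.CS(=O)(=O)[C:1](C)=[CH2:4]>>CS(=O)(=O)[C@:1]1(C)[N:3](c2ccc(F)cc2)[N:6]=[N:5][CH2:4]1`. Here N3-C1 forms and N5-C4 forms. The other path, called substituted carbon at terminal nitrogen, is drawn `Fc1ccc([N:3]=[N+:6]=[N-:5])cc1.CS(=O)(=O)[C:1](C)=[CH2:4]>>CS(=O)(=O)[C@:1]1(C)[N:5]=[N:6][N:3](c2ccc(F)cc2)[CH2:4]1`. Here N3-C4 forms and N5-C1 forms. The same atoms react on both paths, and only the pairing differs. In each product C1-C4 has dropped to a single bond, N3-N6 has dropped to a single bond, and a ring of five atoms has closed.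

Now for what one might guess from the structures alone. The forecaster reasoned that the azide would act as the electron-rich partner and the alkene as the electron-poor one. The forecaster thought that the sulfonyl group would polarise the double bond and leave C4 as the electrophilic site. The forecaster mistook N5 for the nucleophilic end of the azide and N3 for its electrophilic end, when in fact the substituted N3 is the nucleophilic end and the terminal N5 the electrophilic one. The forecaster reasoned that the leading bond should be N5-C4, with N3-C1 closing second. To the forecaster, on that mistaken view of the azide, N5 on C1 would be a mismatch of charge and orbital coefficients. The forecaster expected that the substituted carbon at substituted nitrogen path would have the lower barrier.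

What follows is electronic energy at ωB97M-V/def2-TZVP on geometries from B3LYP-D3(BJ)/def2-SVP in the gas phase, with each barrier counted from the separated molecules, wherever nothing else is named. Concerning the barriers, the blind forecast that the substituted carbon at substituted nitrogen path would have the lower barrier does not hold: the barrier in electronic energy above the separated molecules at ωB97M-V/def2-TZVP//B3LYP-D3(BJ)/def2-SVP in the gas phase on the substituted carbon at terminal nitrogen path, 16.9 kcal/mol, and that on the substituted carbon at substituted nitrogen path, 17.6 kcal/mol, are about the same.

Let us go through the transition states, where the reacting atoms form a ring of five atoms on each path. For this part, the bond orders are of Wiberg's kind, in the IAO basis and the charges are IAO charges, at B3LYP-D3(BJ)/def2-SVP. Take the new bonds one path at a time. N3-C1 has covered 32% of the way to its product bond order at the transition state of the substituted carbon at substituted nitrogen path, and N5-C4 has covered 44% of the way to its product bond order. Turning to the rival ring closure, N3-C4 has covered 37% of the way to its product bond order at the transition state of the substituted carbon at terminal nitrogen path, and N5-C1 has covered 33% of the way to its product bond order. At the transition state of the substituted carbon at terminal nitrogen path, N3-C4 and N5-C1 are about equally far along. As for position, the transition state is early in both paths.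

Now set the two barriers side by side. The barrier in electronic energy above the separated molecules at ωB97M-V/def2-TZVP//B3LYP-D3(BJ)/def2-SVP in the gas phase of the substituted carbon at substituted nitrogen path and that of the substituted carbon at terminal nitrogen path lie 0.7 kcal/mol apart, which counts as about the same. The substituted carbon at terminal nitrogen path and the substituted carbon at substituted nitrogen path lie too close to name a winner.

What do the charges at the two transition states look like? Start at the aryl-bearing nitrogen: the charge on N3 at the transition state of the substituted carbon at terminal nitrogen path, -0.17 e, and that at the transition state of the substituted carbon at substituted nitrogen path, -0.18 e, are about the same. At the terminal nitrogen, the charge on N5 at the transition state of the substituted carbon at terminal nitrogen path, -0.18 e, is more negative than that at the transition state of the substituted carbon at substituted nitrogen path, -0.15 e. On the alkene side, the calculation has C1 with a charge of -0.18 e at the transition state of the substituted carbon at substituted nitrogen path, together with C4 with a charge of -0.28 e. The other transition state shows C1 with a charge of -0.21 e at the transition state of the substituted carbon at terminal nitrogen path, beside C4 with a charge of -0.24 e.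

Beyond the transition states lie the two products, `C[C@]1(S(C)(=O)=O)CN=NN1c1ccc(F)cc1` and `C[C@]1(S(C)(=O)=O)CN(c2ccc(F)cc2)N=N1`. The reaction energy in electronic energy between the separate, relaxed molecules of the two sides at ωB97M-V/def2-TZVP//B3LYP-D3(BJ)/def2-SVP in the gas phase on the substituted carbon at terminal nitrogen path, -32.4 kcal/mol, is lower than that on the substituted carbon at substituted nitrogen path, -30.1 kcal/mol.

A second comparison of the two barriers remains: the barrier in electronic energy above the separated molecules at B3LYP-D3(BJ)/def2-SVP in the gas phase on the substituted carbon at terminal nitrogen path, 10.2 kcal/mol, and that on the substituted carbon at substituted nitrogen path, 9.3 kcal/mol, are about the same.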